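`O=[C:3]=[CH:6]Br.FC[CH:4]=[O:2]`

C6 of the ketene `O=[C:3]=[CH:6]Br` carries the bromine and is double-bonded to C3, which also holds the ketene oxygen. C4 of the aldehyde `[O:2]=[CH:4]CF` carries the fluoromethyl group and is double-bonded to O2. C6-C4 forms and C3-O2 forms. C6-C3 drops to a single bond, and C4-O2 drops to a single bond. The product `O=C1O[C@H](CF)[C@H]1Br` is drawn with a four-membered ring.

From these structures one would expect both new bonds to form in a single step. The forecaster reasoned that C3 is the electron-poor end of the ketene and that C6 carries the nucleophilic character. It reasoned that the bromine should lower the empty orbital of the ketene, and that the fluoromethyl group should make C4 more electrophilic. The forecaster argued that the in-plane orbital of the ketene would spare the approach severe distortion, and that no catalyst or solvent would be there to stabilize the charge separation. For the energy of the whole step, the forecaster judged that trading two pi bonds for two sigma bonds should release energy, and that the four-membered ring and its substituents would take some of that back.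

Convention for everything below: barriers are counted from the separated molecules; unless something else is named they are given in electronic energy, in the gas phase, at ωB97M-V/def2-TZVP//B3LYP-D3(BJ)/def2-SVP. On that count the calculation arrives at a barrier of 19.6 kcal/mol in electronic energy above the separated molecules at ωB97M-V/def2-TZVP//B3LYP-D3(BJ)/def2-SVP in the gas phase. The blind forecast of 30.0 kcal/mol for the barrier in electronic energy above the separated molecules at ωB97M-V/def2-TZVP//B3LYP-D3(BJ)/def2-SVP in the gas phase lies 10.4 kcal/mol over the calculated value. The step as a whole comes to a -38.4 kcal/mol reaction energy in electronic energy between the separate, relaxed molecules of the two sides at ωB97M-V/def2-TZVP//B3LYP-D3(BJ)/def2-SVP in the gas phase. The blind forecast of -22.0 kcal/mol for the reaction energy in electronic energy between the separate, relaxed molecules of the two sides at ωB97M-V/def2-TZVP//B3LYP-D3(BJ)/def2-SVP in the gas phase lies 16.4 kcal/mol over the calculated value.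

Now the starting point. The partners can also start from the complex they form, and that zero carries a barrier of 24.3 kcal/mol in electronic energy above the complex of the two partners at ωB97M-V/def2-TZVP//B3LYP-D3(BJ)/def2-SVP in the gas phase. The same comparison can be made with the method used for the geometries. Counted from the complex of the two partners the barrier in electronic energy at B3LYP-D3(BJ)/def2-SVP in the gas phase is 6.6 kcal/mol higher than counted from the separated molecules. Keep basis-set superposition in mind: with a double-zeta basis, partners that sit close use each other's basis functions, so the complex and the saddle point both come out a few kcal/mol too low relative to the separated molecules.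

Next question: what happens when only the method changes and the geometries stay put? Side by side, with the saddle point and the minima on both sides kept as optimised at B3LYP-D3(BJ)/def2-SVP, the barrier in electronic energy above the separated molecules in the gas phase comes to 15.1 kcal/mol at B3LYP-D3(BJ)/def2-SVP, 17.5 kcal/mol at B3LYP-D3(BJ)/def2-TZVP, 20.5 kcal/mol at M06-2X/def2-TZVP, 21.1 kcal/mol at ωB97X-D/def2-TZVP and 19.6 kcal/mol at ωB97M-V/def2-TZVP. Taking each against the starting method, going from B3LYP-D3(BJ)/def2-SVP to B3LYP-D3(BJ)/def2-TZVP//B3LYP-D3(BJ)/def2-SVP, in electronic energy in the gas phase, raises the barrier, counted from the separated molecules, by 2.4 kcal/mol. Likewise, going from B3LYP-D3(BJ)/def2-SVP to M06-2X/def2-TZVP//B3LYP-D3(BJ)/def2-SVP, in electronic energy in the gas phase, raises the barrier, counted from the separated molecules, by 5.4 kcal/mol. And finally, going from B3LYP-D3(BJ)/def2-SVP to ωB97X-D/def2-TZVP//B3LYP-D3(BJ)/def2-SVP, in electronic energy in the gas phase, raises the barrier, counted from the separated molecules, by 6.0 kcal/mol.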